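`N[C:3](O)=[O:6].C#[C:8][C:7](=O)[OH:5]`

The forecaster pictured a cyclic group transfer on seeing the structures. The alkynyl fragment would move onto C3 while the proton would move over to O6, and carbon dioxide would leave. The forecaster reasoned that C8 should be a reasonably good carbanion-like end. It argued that the departing carbon dioxide would pull the reaction along. The forecaster judged C3 a poor electrophile because its amino and hydroxyl groups would donate into the carbonyl. It reasoned that C3-C8 should be only partly formed because the electrophile would be weak. The proton was thought to stand between the two oxygens with O5-H5 stretched. The forecaster assumed that bond making and bond breaking would balance around the ring, so the transition state should be central. It concluded that the resistance at C3 and the help from the decarboxylation would place the barrier above a simple proton transfer and below a stepwise heterolysis.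

That is the forecast. Now I go to the molecules myself, one step at a time, and I commit to each step before the next.

I fix the names. Partner A is `C#[C:8][C:7](=O)[OH:5]`, which bears H5, O5, C7 and C8, and partner B is `N[C:3](=[O:6])O`, which bears C3 and O6.

I read the drawn structures. C8 is an alkyne carbon bonded to C7. H5 is bonded to O5. C3 carries the amino group, the hydroxyl group and the carbonyl oxygen O6. Two bonds must form, C3-C8 and O6-H5. Two bonds must break, C7-C8 and O5-H5. C7-O5 rises to a double bond and C3-O6 drops to a single bond. C3, C8, C7, O5, H5 and O6 make a ring of six atoms at the transition state.

I start with the new carbon-carbon bond. The optimised structures have C3-C8 measuring 1.50 Å at the product end of the path and C3-C8 measuring 2.17 Å at the transition state. The forecast of 2.15 Å for C3-C8 is 0.02 Å shorter than the calculated value and counts as a hit.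

Now the proton on its old oxygen. The path has O5-H5 measuring 1.00 Å at the reactant end of the path and O5-H5 measuring 1.62 Å at the transition state. The forecast of 1.20 Å for O5-H5 is 0.42 Å shorter than the calculated value.

Two lengths of the ring remain. On the receiving oxygen I read O6-H5 measuring 1.00 Å and O6-H5 measuring 0.97 Å at the product end of the path. For the departing carboxyl carbon I read C7-C8 measuring 1.46 Å at the reactant end of the path and C7-C8 measuring 2.17 Å at the transition state.

Lengths are one measure, and I want a second one. The charges are IAO charges and the bond orders are of Wiberg's kind, in the IAO basis, at B3LYP-D3(BJ)/def2-SVP. I walk around the ring. At C8 I find a bond order of 0.32 for C3-C8 at the transition state and a bond order of 0.29 for C7-C8. At H5 I find a bond order of 0.70 for O6-H5 and a bond order of 0.14 for O5-H5. The two carbon-oxygen bonds stand at a bond order of 1.66 for C7-O5 and a bond order of 1.17 for C3-O6.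

How far has each bond come? C3-C8 has made 33% of its change in bond order. C7-C8 has made 72% of its change in bond order. O6-H5 has made 82% of its change in bond order. O5-H5 has made 85% of its change in bond order. On average the four forming and breaking bonds stand at 68% of their change in bond order. The blind forecast that the transition state would be central does not hold: the transition state is late.

What about the course of the path? Along the path the bonds change in one stage, and along the path O5-H5 and O6-H5 change together. Along the path O6-H5 changes before C3-C8.

Which way does charge move? Partner B has given up 0.24 e of charge at the transition state, and partner A has taken up 0.24 e of charge at the transition state. The frontier orbitals come next. The gap from the HOMO of partner B to the LUMO of partner A at B3LYP-D3(BJ)/def2-SVP, 5.9 eV, is smaller than the gap from the HOMO of partner A to the LUMO of partner B at B3LYP-D3(BJ)/def2-SVP, 9.3 eV.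

I am ready for energies. The level is ωB97M-V/def2-TZVP//B3LYP-D3(BJ)/def2-SVP in the gas phase and the energies are given in electronic energy, unless something else is named; a barrier is counted from the separated molecules. I split the cost between the partners. The electronic distortion energy of partner B at B3LYP-D3(BJ)/def2-SVP in the gas phase, 23.0 kcal/mol, is smaller than that of partner A, 136.5 kcal/mol. The 136.5 kcal/mol of electronic energy to distort partner A, the 23.0 kcal/mol of electronic energy to distort partner B and the electronic interaction energy of -117.6 kcal/mol between them add up to the barrier of 41.9 kcal/mol in electronic energy above the separated molecules at B3LYP-D3(BJ)/def2-SVP in the gas phase.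

I still need the balance of the whole step. For the two sides I have a reaction energy in electronic energy between the separate, relaxed molecules of the two sides at ωB97M-V/def2-TZVP//B3LYP-D3(BJ)/def2-SVP in the gas phase that comes to 4.3 kcal/mol.

The height of the climb is my last question. The calculation gives a barrier of 48.1 kcal/mol in electronic energy above the separated molecules at ωB97M-V/def2-TZVP//B3LYP-D3(BJ)/def2-SVP in the gas phase. The blind forecast of 40.0 kcal/mol for the barrier in electronic energy above the separated molecules at ωB97M-V/def2-TZVP//B3LYP-D3(BJ)/def2-SVP in the gas phase lies 8.1 kcal/mol under the calculated value.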